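Question: for the step `O=C=N[C:7](=O)[C:1]#[N:3]>>O=C=N[C:7](=O)[N+:3]#[C-:1]`, how high is the barrier, how long are the two changing bonds at the saddle point, and where on the path does the transition state stand?

On seeing the structures, the forecaster pictured the carbonyl carbon sliding across the cyano group while the cyano group turns under it. The drawn structures say this much: in `[N:3]#[C:1][C:7](=O)N=C=O` the carbonyl carbon C7 carries an oxygen, the nitrogen of the isocyanate group and the cyano carbon C1. In `[C-:1]#[N+:3][C:7](=O)N=C=O` the same C7 is attached to N3, and C1 is the terminal atom with a formal negative charge next to a formally positive N3. C7-N3 forms and C7-C1 breaks. The three reacting atoms make up a ring of three atoms at the transition state.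

The forecaster reasoned that C7 would hang over the cyano group and be bonded to both of its ends. It reasoned that the carbonyl oxygen and the isocyanate group should pull electron density from C7, and that this should help the nitrogen lone pair to take hold of C7. The forecaster thought that a sigma bond would have to be given up with only part of the cost paid back by the new bond, so the barrier was expected to be that of a demanding shift. The forecaster judged the product to be the less stable partner, so the transition state should be late. From this it expected the forming bond to be the shorter of the two at the saddle point, and it expected both to be stretched beyond ordinary single bonds.

Now the geometry of the optimised structures. The bond that breaks starts with C7-C1 measuring 1.48 Å at the reactant end of the path, and the saddle point has C7-C1 measuring 1.86 Å at the transition state. On this length, the forecast of 1.92 Å for C7-C1 came out 0.06 Å too long, which counts as a hit. The new bond is found with C7-N3 measuring 1.87 Å, against C7-N3 measuring 1.41 Å at the product end of the path. The blind forecast of 1.84 Å for C7-N3 at the transition state came out 0.03 Å too short, which counts as a hit. The saddle point carries a single imaginary frequency of 501i cm-1; within that mode, C7-N3 makes up 49% of the stretching of the two forming and breaking bonds in the imaginary mode and C7-C1 makes up 51% of the stretching of the two forming and breaking bonds in the imaginary mode.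

The energy comes next, and a convention is needed: energies are given in electronic energy at ωB97M-V/def2-TZVP//B3LYP-D3(BJ)/def2-SVP in the gas phase, unless something else is named, and a barrier is counted from the minimum at the reactant end of the path. Across the levels, the barrier in electronic energy above the minimum at the reactant end of the path in the gas phase, always with the saddle point and the minima on both sides as optimised at B3LYP-D3(BJ)/def2-SVP, comes to 48.2 kcal/mol at B3LYP-D3(BJ)/def2-SVP, 43.4 kcal/mol at M06-2X/def2-TZVP and 42.5 kcal/mol at ωB97M-V/def2-TZVP. As to the barrier, the blind forecast of 45.0 kcal/mol for the barrier in electronic energy above the minimum at the reactant end of the path at ωB97M-V/def2-TZVP//B3LYP-D3(BJ)/def2-SVP in the gas phase came out 2.5 kcal/mol too high. The path then ends at the isocyanide with a reaction energy of 12.3 kcal/mol in electronic energy between the minima at the two ends of the path at ωB97M-V/def2-TZVP//B3LYP-D3(BJ)/def2-SVP in the gas phase, and the path has a single stage.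

What remains is the place of the transition state on the path, which is read from bond orders: by bond order is meant the Wiberg bond order in the IAO basis, by charge the IAO charge, at B3LYP-D3(BJ)/def2-SVP. The calculation finds a bond order of 0.36 for C7-N3 at the transition state and a bond order of 0.43 for C7-C1, while the cyano unit keeps a bond order of 2.48 for C1-N3. In terms of progress, C7-N3 has covered 35% of the way to its product bond order, and C7-C1 has covered 58% of the way to its product bond order. On average the two forming and breaking bonds stand at 46% of their change in bond order. For the position, the blind forecast that the transition state would be late does not hold: the transition state is central.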